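`COC(=O)[N-:2]/[N+:3](C)=[N:1]/C.C[C:6]#[C:4]C(F)(F)F`

The bonds to be made and broken between N1, N2, N3, C4 and C6 are read from the labelled reaction `COC(=O)[N-:2]/[N+:3](C)=[N:1]/C.C[C:6]#[C:4]C(F)(F)F>>COC(=O)[N:2]1[N:3](C)[N:1](C)[C:6](C)=[C:4]1C(F)(F)F`. As drawn, from left to right, this step is a 1,3-dipolar cycloaddition of an azimine to an alkyne. N1-C6 and N2-C4 are the two bonds that form, and each joins a nitrogen end of the azimine to a carbon of the alkyne. N1-C6 joins two atoms that each carry a methyl group. N2-C4 joins the nitrogen that carries a methoxycarbonyl group, attached through its carbonyl carbon, to the alkyne carbon that carries a trifluoromethyl group. N1-N3 is drawn as a double bond in the azimine and drops to a single bond in the product. C6-C4 is drawn as a triple bond in the alkyne and stands as a double bond in the product. The azimine is a chain of three nitrogens with N3 as its middle atom. N3 carries a third methyl-free position in neither structure: it bears a methyl group of its own and the formal positive charge of the azimine, and N2 bears the formal negative charge. The product is a five-membered ring of N2, N3, N1, C6 and C4, with three nitrogens in a row and no formal charges. The barriers told here are electronic energies, all at B3LYP-D3(BJ)/def2-SVP; barriers are heights above the separated molecules; every structure stays as optimised in the gas phase; a solvent model changes the energy alone. This step has a barrier of 6.5 kcal/mol in the gas phase and one of 8.9 kcal/mol in a conductor-like polarizable continuum model of toluene; the shift with the change of medium is +2.4 kcal/mol. Taking the 406 counted steps of the class together, a median shift of +2.0 kcal/mol is found, and a span of +0.8 kcal/mol to +3.3 kcal/mol for eight of ten; this step is one of the counted; it lies within that span. When a further step of the class is taken up, the barrier in the gas phase plus 2.0 kcal/mol serves as the estimate of the one in the conductor-like model of toluene, in most cases within 1.3 kcal/mol, the farthest that the span runs from its median; the margin is as wide as the shift scatters in the class and says nothing of a model's accuracy; the margin of this class is larger than half of its median shift (1.3 kcal/mol against 2.0 kcal/mol): in eight of ten counted steps the barrier shifts the same way, by +0.8 kcal/mol at one end and +3.3 kcal/mol at the other. This step's barrier by the rule is 6.5 kcal/mol plus 2.0 kcal/mol, which is 8.5 kcal/mol; the calculation in the conductor-like model of toluene gives 8.9 kcal/mol, so that 0.4 kcal/mol lies between the two, inside the margin; had nothing been added, 2.4 kcal/mol would lie between the two.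

How often such an estimate holds was counted on some computed cases of the class; for further cases it may hold less often.

This step's gas-phase barrier is better taken from ωB97M-V/def2-TZVP, which on the same geometries gives 13.5 kcal/mol.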